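How high is the barrier in this molecule? Before you answer, turn to the drawing.

`CC(C)c1c2c(c(nc(n2)[S:5][C@@H:3]2[C@@H:1]([NH2:2])[CH2:6][CH2:8][CH2:7][CH2:4]2)NCc2ccc(-c3ccccn3)cc2)[nH]n1`

What moves here? What happens here is a cyclohexane ring passing out of its chair. The ring in question is C3-C4-C7-C8-C6-C1, all carbon, and you can walk round it atom by atom. C3 carries S5, a sulfur bridge out to a fused aromatic core of two nitrogen-bearing rings; that core holds an isopropyl group and a benzylamine arm ending in a pyridine ring. Its neighbour C1 carries N2, a free amino group. C4, C7, C8 and C6 carry only hydrogens. The source of both geometries and energies is OrbMol v2 (a neural network potential). The drawing gives you the connections and leaves the shape open. Where do the two groups stand? In the chair, S5 on C3 is equatorial and N2 on C1 is equatorial. Where does the ring go? From the chair the ring goes over to a boat-like form. The total pucker of the ring moves from 0.57 Å through 0.59 Å at the top to 0.75 Å. The potential stands in for ωB97M-V/def2-TZVPD. What does the journey cost, then? Numbers mean gas-phase electronic energy, measured from the first minimum. On that scale you climb a barrier of 9.9 kcal/mol. The path began from a single starting conformer. The second minimum sits 5.8 kcal/mol above the first. You also read off a barrier of 4.1 kcal/mol for the way back. This is the first leg of a ring inversion; the way on to the other chair was not computed.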